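Notes to self, reading the groups straight off the drawing: `C[SiH:7](C)[O:3]/[CH:5]=[CH:9]\[CH:4]=[N:1]\c1ccc(Br)cc1>>C[SiH:7](C)[N:1](c1ccc(Br)cc1)/[CH:4]=[CH:9]\[CH:5]=[O:3]`. The step drawn here, read from left to right, is a 1,5-shift of a silyl group from oxygen to nitrogen.

The reactant is an open chain of five heavy atoms running O3, C5, C9, C4, N1, with silicon on the oxygen end. Si7 is bonded to O3 and carries two methyl groups and one hydrogen. O3 is joined to C5, and C5 is double-bonded to C9; each of these two carbons carries one hydrogen. As drawn, O3 and C4 stand cis across that double bond. C9 is singly bonded to C4, which carries one hydrogen and is double-bonded to N1. The other substituent on N1 is a para-bromophenyl group, trans to C9 across the N1-C4 double bond. Nothing in the drawing bears a formal charge, on either side of the arrow.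

Now the bonds. Si7 is the atom that changes its partner: N1-Si7 forms and O3-Si7 breaks. The dimethylsilyl group keeps its two methyl groups and its hydrogen, and the para-bromophenyl group stays on N1. Along the chain between the two ends, the double bonds change places: C4-C9 rises to a double bond, C5-O3 rises to a double bond, N1-C4 drops to a single bond, and C9-C5 drops to a single bond.

New in the product, `C[SiH:7](C)[N:1](/[CH:4]=[CH:9]\[CH:5]=[O:3])c1ccc(Br)cc1`: N1 now bears Si7, the aryl group and C4, all by single bonds; O3 bears no silicon and is the carbonyl oxygen of an aldehyde at C5; and the new C4-C9 double bond has N1 and C5 cis.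

Counted from the reactant at its lowest located minimum: electronic energies, gas phase, geometries from B3LYP-D3(BJ)/def2-SVP throughout. From B3LYP-D3(BJ)/def2-SVP to ωB97M-V/def2-TZVP this step's barrier goes from 7.7 kcal/mol to 6.8 kcal/mol: by -0.9 kcal/mol. Its class, 37 steps computed alike, has a median of 0.0 kcal/mol for that change, with eight of ten from -0.8 kcal/mol to +1.0 kcal/mol: this step lies under the lower end of that span. Between B3LYP-D3(BJ)/def2-SVP and ωB97M-V/def2-TZVP the class's median move is small, 0.0 kcal/mol: on a next step of this class computed alike it is the allowance that counts: 1.0 kcal/mol around the barrier at B3LYP-D3(BJ)/def2-SVP with the median added, as in eight of ten or more of these steps. For this step the sum is 7.7 kcal/mol and the barrier at ωB97M-V/def2-TZVP 6.8 kcal/mol: 0.9 kcal/mol apart, within the allowance.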